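Bonds to make and break in `CC(=O)c1ccc([N+:5]([CH-:7][CH:4]=[CH2:8])=[CH2:3])cc1>>CC(=O)c1ccc([N:5]2[CH:7]=[CH:4][CH2:8][CH2:3]2)cc1`: C3-C8 forms between the two methylene ends of the chain, N5-C3 and C4-C8 each drop to a single bond, and C7-C4 rises to a double bond. No bond is lost outright in the drawing; the double bonds shift along the chain as the new one closes. The reactant is an open chain of five atoms, in the order C3, N5, C7, C4, C8, and it carries two formal charges: plus on N5 and minus on C7. N5 holds three carbons: C3, a bare methylene end, joined by a double bond; C7, joined by a single bond; and a carbon of an aryl group. That aryl group is a benzene ring with an acetyl group para to N5. C7 bears one hydrogen, and its other carbon neighbour is C4, the inner carbon of a vinyl group whose methylene end is C8. The product is neutral, with no formal charges. What is new in it is a five-membered ring of one nitrogen and four carbons, with one double bond in the ring.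

35 reactions that we have computed ourselves make up a card (the numbers of one class's reactions, counted together) of this reaction's class: each is, as drawn, a 1,5-electrocyclisation of a C-vinyl azomethine ylide; these reactions all start from an azomethine ylide with a CH2 end, a vinyl group as the only group on its other carbon and a carbon group other than methyl on nitrogen. At ωB97M-V/def2-TZVP//B3LYP-D3(BJ)/def2-SVP in the gas phase, all energies are electronic; a barrier counts from the minimum at the reactant end of the path. On the card the middle eight tenths of the barriers run from 7.6 kcal/mol to 9.4 kcal/mol, around a median of 8.1 kcal/mol. The card checks itself: one member is left out and estimated by the median of the rest, and so each in turn; the mean miss is 0.8 kcal/mol, and 89% of the members are met within two kcal/mol. The other members' median gives this reaction 8.1 kcal/mol. Calculated, this reaction's barrier is 7.9 kcal/mol. Of the card's barriers eight in ten fill a range, and this one lies inside it. The estimate stands 0.2 kcal/mol too high, which is smaller than the 0.8 kcal/mol that the card errs by on the mean. At the saddle point, C3-C8 spans 2.46 Å to 2.52 Å over the card's middle eight tenths, is estimated at 2.49 Å and calculated at 2.50 Å.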